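A: Here are the aryl iodide and the copper complex: `c1cc(-c2cc[c:3]([I:2])cc2)n2nnnc2n1.[Cu:1]<-1(<-[n]2ccc(cc2-c2cc(cc[n]12)C(C)(C)C)C(C)(C)C)[N:4]1CCCC1=O>>[Cu:1]<-1([c:3]2ccc(cc2)-c2ccnc3n2nnn3)([N:4]2C(CCC2)=O)([I:2])<-[n]2c(-c3cc(cc[n]13)C(C)(C)C)cc(cc2)C(C)(C)C`. The organic partner holds iodine I2 on C3 of a phenyl ring, and that phenyl ring is bonded to a pyrimidine ring fused to a tetrazole ring.

B: Both energies and geometries were obtained with OrbMol v2, which is a neural network potential. What kind of step do we have here?

A: The step is an oxidative addition of an aryl halide to a neutral copper complex. The copper atom is Cu1, and nitrogen N4 of a lactam ring is bonded to it.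

B: What else sits on Cu1?

A: The ligands of Cu1 at the start include di-tert-butylbipyridine and a deprotonated pyrrolidinone. Each pyridine ring of the bipyridine carries a tert-butyl group, and each pyridine nitrogen is bonded to Cu1. The carbonyl carbon of the lactam ring is bonded to N4.

B: Does this drawing cover the whole cycle?

A: This is a single step of the cycle, from a complex taken as formed.

B: How do the two molecules lie at the start?

A: At the start the two molecules form a single complex.

B: Does the aryl iodide begin on the metal?

A: At the start the aryl halide lies beside the complex and is not bound to Cu1, so the barrier holds its whole approach.

B: Which atoms move?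

A: As the drawing has it, Cu1-C3 and Cu1-I2 form, and C3-I2 breaks.

B: Which spin state was used?

A: All three points were computed with paired spins, as a singlet.

B: How does the shape run from start to end?

A: In the starting form C3-I2 is 2.09 Å, at the top of the barrier 2.40 Å, in the final form 3.04 Å. Cu1-C3 is 2.05 Å at the top of the barrier and 1.90 Å in the final form. Cu1-I2 is 2.54 Å at the top of the barrier and 2.49 Å in the final form. Cu1-N4 is 1.96 Å at the top of the barrier and 1.89 Å in the final form. The angle C3-Cu1-I2 is 62° at the top of the barrier and 86° in the final form. At the top of the barrier the angle N4-Cu1-C3 is 93°, in the final form 84°.

B: And the energies?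

A: OrbMol v2 approximates ωB97M-V/def2-TZVPD; a small network taught at that level on similar steps corrected the electronic energies. The electronic energies hold no zero-point energy. Barriers are counted from the starting form, in gas-phase electronic energy, except where stated. The step has an activation barrier of 33.3 kcal/mol in electronic energy. The start is one located arrangement of the partners, in one conformer, which need not be the lowest. The second minimum sits 27.3 kcal/mol above the first in electronic energy. The final form then holds a return barrier of 6.0 kcal/mol in electronic energy. The thermal terms were taken from the potential without the correction.

B: What do those terms give for the climb and for the whole step?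

A: We get an activation barrier of 31.9 kcal/mol in free energy (298 K, one atmosphere, Grimme's treatment of low modes). In free energy at 298 K, the end minus the start is 24.6 kcal/mol. One nitrogen of the chelating ligand is held only loosely by copper once this step has ended.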